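`CC/[CH:4]=[N+:2](/C)[O-:9].FC[C:8]#[CH:3]>>CC[C@@H:4]1[N:2](C)[O:9][CH:3]=[C:8]1CF`

`CC/[CH:4]=[N+:2](/C)[O-:9].FC(F)(F)C[C:8]#[CH:3]>>CC[C@H:4]1[N:2](C)[O:9][CH:3]=[C:8]1CC(F)(F)F`

Taken from left to right as drawn, each of the two reactions is a 1,3-dipolar cycloaddition of a nitrone to an alkyne.

In both the fluoro member and the trifluoromethyl member, the left-hand side holds the same nitrone: C4 carries an ethyl group and is double-bonded to N2, and N2 carries a methyl group, a formal positive charge and O9, which has a formal negative charge. The second molecule on that side is a terminal alkyne, with C3 carrying a hydrogen and triple-bonded to C8. The right-hand side of each reaction is one neutral molecule with a five-membered ring of C4, N2, O9, C3 and C8. Two bonds are new there: C4-C8 forms, and O9-C3 forms. The C4-N2 double bond drops to a single bond, the C8-C3 triple bond drops to a double bond, and the two formal charges are gone. The one changed group lies on the alkyne: the fluoro member has a fluorine atom where the trifluoromethyl member has a trifluoromethyl group. On the left-hand side this group stands on the methylene carbon bonded to C8, and on the right-hand side it stands on that same carbon, now a substituent of the ring at C8. One carbon atom separates the group from C8, so the group sits further off, on no atom whose bonds change and next to none.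

Neither the kind of energy nor the level changes: each number is an electronic reaction energy at B3LYP-D3(BJ)/def2-SVP; which member has the lower, that is the more negative, reaction energy is said only for differences above 1.0 kcal/mol; for both members the reaction energy is taken between the separate, relaxed molecules of the two sides, right-hand side less left-hand side; reactants and products keep their gas-phase structures, and the solvent model is applied to these in a single-point calculation. Taken in the gas phase, the reaction energy is -52.6 kcal/mol in the fluoro member's case and -51.4 kcal/mol in the trifluoromethyl member's: a difference of 1.2 kcal/mol, and the fluoro member lies lower. For the reaction energy in a conductor-like polarizable continuum model of toluene the calculation returns -49.8 kcal/mol for the fluoro member and -48.5 kcal/mol for the trifluoromethyl member: a difference of 1.3 kcal/mol, and the fluoro member lies lower. On paper, the trifluoromethyl member's reaction forwards and the fluoro member's backwards add up to an exchange, whose energy is the trifluoromethyl member's reaction energy less the fluoro member's. From the gas phase to the conductor-like model of toluene, +2.8 kcal/mol is the shift of the fluoro member's reaction energy and +2.9 kcal/mol that of the trifluoromethyl member's; that takes the difference from +1.2 kcal/mol to +1.3 kcal/mol: a change of 0.1 kcal/mol. Within the class (482 counted pairs from 461 reactions), the median shift of a reaction energy is 2.9 kcal/mol in size, the median change of a difference 0.2 kcal/mol; eight in ten differences change by 0.5 kcal/mol or less; 315 pairs can be ranked in the gas phase, and in the conductor-like model of toluene the ranking is unchanged in 299, reversed in none and lost, as too close, in 16; this pair was itself counted for the class. In the case of one more pair from this class, the difference in the conductor-like model of toluene can be put equal to the one in the gas phase, a rule that is off by 0.5 kcal/mol or less eight times out of ten; in 299 of the 315 ranked pairs the lower member stays the same; a difference changes by 0.2 kcal/mol in the median, a reaction energy on its own shifts by 2.9 kcal/mol: at least twice as much; the accuracy of the continuum model is not what these counts test. In this pair the difference changes by 0.1 kcal/mol, within the rule's 0.5 kcal/mol; in the gas phase as in the conductor-like model of toluene, the lower reaction energy belongs to the fluoro member.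

How often such an estimate holds was counted on some computed cases of the class; for further cases it may hold less often.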